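Note to self, for when I come back to this: read the groups off the drawing before touching any number. The step as drawn: `CC(=O)[N-:1][N+:7](C)=[CH2:6].COC(=O)O[CH:4]=[CH2:3]>>COC(=O)O[C@H:4]1[CH2:6][N:7](C)[N:1](C(C)=O)[CH2:3]1`.

Left-hand molecule. N1 carries the formal negative charge and an acetyl group, so the carbonyl carbon of that group sits directly on a reacting atom. Next to it stands N7, with the formal positive charge and a methyl group, and N7 is joined by a double bond to C6. C6 is a methylene end, with two hydrogens and nothing else on it. So the reacting ends of this molecule are the two outer atoms of a three-atom chain, C6, N7 and N1, with the acetyl group on one end and the methyl group on the middle atom.

Right-hand molecule. It is a vinyl unit, C4 double-bonded to C3. C3 is a methylene end with two hydrogens. C4 carries one hydrogen and an oxygen, and that oxygen belongs to a carbonate group. From that oxygen the chain runs on to a carbonyl carbon and a methoxy group.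

The new bonds pair the ends crosswise: C6, the methylene end of the chain, meets C4, the carbon bearing oxygen, and N1, the nitrogen with the acetyl group, meets C3, the methylene end of the vinyl unit.

The step drawn here, read from left to right, is a 1,3-dipolar cycloaddition of an azomethine imine to an alkene.

Now the bookkeeping. Two bonds form: C6-C4 forms and N1-C3 forms. Of the drawn double bonds, C6-N7 drops to a single bond and C4-C3 drops to a single bond. The acetyl group, the methyl group on N7 and the carbonate group stay on their atoms, drawn alike on both sides of the arrow. Walking round the new connections gives C4, C6, N7, N1, C3 and back to C4. The product is a saturated ring of five atoms, three carbons and two adjacent nitrogens. The formal charges on N1 and N7 are gone in the product, where both nitrogens are drawn neutral. C4 is drawn as a stereocentre there, bearing hydrogen, the carbonate oxygen, C6 and C3. The transition state of this step has the exo shape.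

A bond's progress is the share made of its change in Wiberg bond order from end to end of the path; the energies, electronic, in the gas phase, at B3LYP-D3(BJ)/def2-SVP, count from the complex of the two partners. The step has a barrier of 9.7 kcal/mol and a reaction energy of -39.8 kcal/mol. At the saddle point C6-C4 measures 2.23 Å (bond order 0.34) and N1-C3 measures 2.23 Å (bond order 0.31). There the two forming bonds have come 33% of their way on the mean; in its class, 120 steps computed alike, the median is 31% and eight of ten lie between 27% and 34%: this step lies at the upper edge of that span, within a point of its end. Up to a reaction energy of -37.5 kcal/mol, their median, these steps make up the more downhill half, with saddle points at a median of 31%; the other half at 32%: within a point of each other: in this class the two halves do not part; this step is of the more downhill half. Its class beside two others computed alike, in the order of their median reaction energies; each gives that median and the median of how far the bonds have come at the saddle points: this step's own class, 120 steps: -37.5 kcal/mol, 31%; 657 steps of the kind a 1,3-dipolar cycloaddition of a diazo compound to an alkene: -23.3 kcal/mol, 34%; 128 steps of the kind a loss of dihydrogen from a five-membered ring (a 1,4-elimination across the ring): +10.1 kcal/mol, 47%. In this step's class the bonds have come within 4 points of the class's median in eight of ten or more of the steps: so much to allow for on a next step of the class. At the more reliable ωB97M-V/def2-TZVP the median reaction energy for the 1,3-dipolar cycloaddition of a diazo compound to an alkene would be about -31 kcal/mol in place of -23.3 kcal/mol.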